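`CC(=O)[N-:5][N+:8](C)=[CH2:2].CCC[CH:9]=[CH2:3]`

Notes to self on the bookkeeping of this cycloaddition. Bonds: C2-C9 forms and N5-C3 forms. C2-N8, drawn double in the starting ylide, drops to a single bond, and C9-C3, the alkene bond, drops to a single bond as well. No bond breaks outright.

The partners are `C=[N+](C)[N-]C(C)=O` and `C=CCCC`. In the labelled form `CC(=O)[N-:5][N+:8](C)=[CH2:2]` the three atoms that matter are the methylene carbon C2, the positively charged N8 with its methyl group, and the negatively charged N5, which carries the acetyl group. In `CCC[CH:9]=[CH2:3]` the terminal carbon is C3 and the inner carbon C9 bears the propyl chain. So the methylene end C2 meets the substituted carbon, and the acylated nitrogen meets the terminal carbon. The product `CCC[C@H:9]1[CH2:2][N:8](C)[N:5](C(C)=O)[CH2:3]1` holds a five-membered ring with two adjacent nitrogens, both formal charges are gone, and the propyl group stands on the new stereocentre at C9. The saddle point located for this step is the exo one.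

The saddle point and the minima on both sides were optimised at B3LYP-D3(BJ)/def2-SVP in the gas phase. The other levels are single points on those structures.

Questions to keep open while reading on. How high is the barrier at the geometry's own level? By how much does the number differ when the other levels are applied to the same structures, and in which direction?

Convention before any number: energies are given in electronic energy at B3LYP-D3(BJ)/def2-SVP in the gas phase, unless something else is named, and a barrier is counted from the separated molecules.

Shifts come ahead of the absolute values, taken in the order of the level names. With the same basis set, going from B3LYP-D3(BJ)/def2-SVP to B3LYP/def2-SVP//B3LYP-D3(BJ)/def2-SVP, in electronic energy in the gas phase, raises the barrier, counted from the separated molecules, by 8.0 kcal/mol. Next level: going from B3LYP-D3(BJ)/def2-SVP to M06-2X/def2-TZVP//B3LYP-D3(BJ)/def2-SVP, in electronic energy in the gas phase, raises the barrier, counted from the separated molecules, by 5.5 kcal/mol. And the remaining one: going from B3LYP-D3(BJ)/def2-SVP to ωB97M-V/def2-TZVP//B3LYP-D3(BJ)/def2-SVP, in electronic energy in the gas phase, raises the barrier, counted from the separated molecules, by 5.3 kcal/mol.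

Now the barriers themselves, same order: keeping the structures of the saddle point and of the minima on both sides as B3LYP-D3(BJ)/def2-SVP gave them, the barrier in electronic energy above the separated molecules in the gas phase is 7.3 kcal/mol at B3LYP-D3(BJ)/def2-SVP, 15.2 kcal/mol at B3LYP/def2-SVP, 12.8 kcal/mol at M06-2X/def2-TZVP and 12.6 kcal/mol at ωB97M-V/def2-TZVP.

Reaction energies get their own paragraph. The geometry's own level yields a -47.2 kcal/mol reaction energy in electronic energy between the separate, relaxed molecules of the two sides at B3LYP-D3(BJ)/def2-SVP in the gas phase. The single point that comes next in the order has a -39.1 kcal/mol reaction energy in electronic energy between the separate, relaxed molecules of the two sides at B3LYP/def2-SVP//B3LYP-D3(BJ)/def2-SVP in the gas phase. Then comes a -46.8 kcal/mol reaction energy in electronic energy between the separate, relaxed molecules of the two sides at M06-2X/def2-TZVP//B3LYP-D3(BJ)/def2-SVP in the gas phase. The final entry is a -49.2 kcal/mol reaction energy in electronic energy between the separate, relaxed molecules of the two sides at ωB97M-V/def2-TZVP//B3LYP-D3(BJ)/def2-SVP in the gas phase.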